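To see which bonds have to be made and which have to be broken, start from the drawn step: `Br[C:5]([CH:6]=[CH2:2])=[CH2:7].O=[N+]([O-])[CH:9]=[CH2:8]>>O=[N+]([O-])[C@@H:9]1[CH2:2][CH:6]=[C:5](Br)[CH2:7][CH2:8]1`. The step drawn here, read from left to right, is a Diels-Alder reaction. C2-C9 and C7-C8 are the two new bonds, and each joins a carbon of one molecule to a carbon of the other. The left side holds two molecules. The diene `[CH2:2]=[CH:6][C:5](=[CH2:7])Br` is a four-carbon chain with two double bonds, C2-C6 and C5-C7, linked through C6-C5, and it carries bromine on C5. Its partner `[CH2:8]=[CH:9][N+](=O)[O-]` is nitroethene, with one double bond, C9-C8, and the nitro group on C9. The right side holds one molecule, `O=[N+]([O-])[C@@H:9]1[CH2:2][CH:6]=[C:5](Br)[CH2:7][CH2:8]1`, a six-membered carbon ring with one double bond. C2-C6, C5-C7 and C9-C8 each drop to a single bond, and C6-C5 rises to a double bond. What is lost is the second bond in each of those three double bonds; no pair of atoms comes apart. C9, the carbon with the nitro group, bonds to C2, a methylene end of the diene. C8, a methylene end of nitroethene, bonds to C7, the methylene end attached to the bromine-bearing C5. In the ring, C5 and C9 stand opposite each other, and C9 is drawn as a stereocentre with one hydrogen. Each reaction energy is taken between the separate, relaxed molecules of the two sides; only the level of the energy changes: the geometries are those of B3LYP-D3(BJ)/def2-SVP; the comparison is of electronic energies in the gas phase. At B3LYP/def2-SVP this step's reaction energy is -45.0 kcal/mol; at B3LYP-D3(BJ)/def2-SVP it is -52.2 kcal/mol; the shift is -7.2 kcal/mol. Over 4,069 counted steps of this class, the shift has a median of -9.3 kcal/mol, eight of ten from -11.3 kcal/mol to -7.7 kcal/mol; this step is among those counted and lies over that span. On a further step of the class, take 9.3 kcal/mol off the value at B3LYP/def2-SVP, and the result estimates its reaction energy at B3LYP-D3(BJ)/def2-SVP, allowing 2.0 kcal/mol, as far as that span reaches from the median; that margin is on the change of level alone. This step by the rule: -45.0 kcal/mol less 9.3 kcal/mol comes to -54.3 kcal/mol, where B3LYP-D3(BJ)/def2-SVP gives -52.2 kcal/mol; 2.1 kcal/mol apart, outside the margin.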